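Start with the groups at the reacting atoms, read off the reaction as drawn: `COC(=O)C[C:6](=[O:8])[CH2:7][Si:3](C)(C)C>>COC(=O)C[C:6]([O:8][Si:3](C)(C)C)=[CH2:7]`.

The step drawn here, read from left to right, is a 1,3-shift of a silyl group from carbon to oxygen.

Left side: a methyl ester whose chain also holds a ketone. C6 is the ketone carbon, with a double bond to O8. It has two carbon neighbours. One is an unlabelled methylene that links C6 to the ester group, so the ketone and ester carbonyl carbons are separated by that single carbon. The other is C7, also a methylene, and C7 carries the silicon. Si3 has three methyl groups, and with C7 that makes four carbons on silicon. O8 is a terminal carbonyl oxygen, bonded to C6 alone. Neither side has a formal charge, and both sides are single neutral molecules of the same formula.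

The reacting atoms are a chain of four as drawn: O8, C6, C7, Si3. Its two ends, O8 and Si3, are the atoms that become bonded. Four bonds change in the same step. Si3-O8 forms. Si3-C7 breaks. C7-C6 rises to a double bond. C6-O8 drops to a single bond. The three methyl groups on Si3, the methylene next to C6 and the methyl ester are drawn identically on both sides.

What is new on the right is a silyl enol ether: O8 now bridges C6 and Si3, and C7 is a terminal methylene with a double bond to C6.

Counted from the reactant at its lowest located minimum; in this class one molecule passes through the saddle point; all at B3LYP-D3(BJ)/def2-SVP in the gas phase, the geometries and harmonic frequencies too. Zero-point energy is what a molecule's vibrations keep at absolute zero; a barrier takes in its change from starting point to saddle point. In electronic energy 36.6 kcal/mol, with zero-point energy 35.3 kcal/mol: this reaction's correction comes to -1.3 kcal/mol. Over 135 counted reactions of the class: a median of -1.0 kcal/mol, -1.2 kcal/mol to -0.8 kcal/mol for four in five. Among these reactions a correction of -1.0 kcal/mol brought the electronic barrier to the one with zero-point energy, within a margin of 0.2 kcal/mol, in at least four cases in five. What the median correction gives here, 35.6 kcal/mol, misses the computed 35.3 kcal/mol by 0.3 kcal/mol: outside the margin.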